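The 2-chlorophenyl member: `C[C:6](=[O:3])[N:4](c1ccccc1Cl)[SiH3:8]>>C/[C:6]([O:3][SiH3:8])=[N:4]\c1ccccc1Cl`. The 3-fluorophenyl member: `C[C:6](=[O:3])[N:4](c1cccc(F)c1)[SiH3:8]>>C/[C:6]([O:3][SiH3:8])=[N:4]\c1cccc(F)c1`. One class holds both reactions shown: taken from left to right as drawn, either one is a 1,3-shift of a silyl group from nitrogen to oxygen.

Both reactions turn on the same four atoms, O3, C6, N4 and Si8, and the bond changes between these atoms are the same. The left-hand side of each reaction holds one molecule: C6 carries a methyl group, a double bond to O3 and a single bond to N4, and N4 carries the silyl group through Si8 along with a benzene ring that bears a halogen. The right-hand side also holds one molecule. Si8-O3 forms and Si8-N4 breaks: the silyl group stands on O3 on that side. N4-C6 rises to a double bond, and C6-O3 drops to a single bond. The one group that is changed is the aryl group on N4, and on both sides of each reaction it is bonded directly to that atom, one of those whose bonds change. In the 2-chlorophenyl member the chlorine stands on the ring carbon next to the one bonded to N4. In the 3-fluorophenyl member one ring carbon lies between the fluorine-bearing carbon and the one bonded to N4. Each halogen keeps its ring position on both sides of its reaction.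

Two reaction energies within 1.0 kcal/mol of each other are too close to call; otherwise the more negative one is named as the lower; reactants and products keep their gas-phase structures, and the solvent model is applied to these in a single-point calculation; neither the kind of energy nor the level changes: each number is an electronic reaction energy at B3LYP-D3(BJ)/def2-SVP; both reaction energies are defined alike: the difference between the reactant and the product, each at its lowest located minimum, with the left-hand side subtracted. In the gas phase the reaction energy of the 2-chlorophenyl member is 3.3 kcal/mol and that of the 3-fluorophenyl member 2.4 kcal/mol, 0.9 kcal/mol from each other: no lower member is named. The 2-chlorophenyl member has a reaction energy of 5.5 kcal/mol in a conductor-like polarizable continuum model of acetonitrile, the 3-fluorophenyl member one of 4.4 kcal/mol; the two differ by 1.1 kcal/mol, with the 3-fluorophenyl member the lower. The difference, the 3-fluorophenyl member's reaction energy less the 2-chlorophenyl member's, is what a formal exchange would cost or give: the 3-fluorophenyl member's reaction forwards together with the 2-chlorophenyl member's backwards. Between the gas phase and the conductor-like model of acetonitrile the shifts in reaction energy are +2.2 kcal/mol for the 2-chlorophenyl member, +2.0 kcal/mol for the 3-fluorophenyl member: the difference goes from -0.9 kcal/mol to -1.1 kcal/mol, a change of 0.2 kcal/mol. In this class, where 216 pairs of 160 reactions are counted, by size, reaction energies shift by 2.0 kcal/mol in the median and differences change by 0.4 kcal/mol; eight in ten differences change by no more than 0.6 kcal/mol; a lower member is named in the gas phase in 95 pairs; in the conductor-like model of acetonitrile that member stays lower in 68, gives way in none, and the call is too close in 27; this pair was itself counted. Given a further pair from this class, no correction is applied: the difference in the gas phase is taken over in the conductor-like model of acetonitrile, and eight times out of ten that misses by 0.6 kcal/mol or less; the ranking is kept in 68 of 95 ranked pairs; one reaction energy alone shifts by 2.0 kcal/mol in the median, at least double the 0.4 kcal/mol of a difference; the 0.6 kcal/mol reflects how the differences scatter, not how accurate the continuum model is. This pair: a change of 0.2 kcal/mol in the difference, within the 0.6 kcal/mol that covers eight pairs in ten; and a ranking is possible in the conductor-like model of acetonitrile (the 3-fluorophenyl member lower) but not in the gas phase.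

How often such an estimate holds was counted on some computed cases of the class; for further cases it may hold less often.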